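What does this molecule become when it splits in two, and which bonds change?

Start from the drawing, with its reacting atoms labelled: `C[S@:8](=[O:1])[S:5][CH2:3]c1cccc(C#N)c1>>C[S:8][OH:1].N#Cc1cccc([CH:3]=[S:5])c1`. As drawn, from left to right, this step is a syn elimination of a thiosulfinate over five centres, giving a thiocarbonyl compound and a sulfenic acid.

On the left stands `C[S@:8](=[O:1])[S:5][CH2:3]c1cccc(C#N)c1`, a single molecule in which two sulfur atoms, S5 and S8, are joined directly. S8 bears a methyl group and a double-bonded oxygen, O1, and it is a stereocentre as drawn. S5 links S8 to C3, a methylene carbon. C3 carries H3, one of its two hydrogens, and a benzene ring with a cyano group meta to C3.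

On the right stand two separate molecules. The sulfenic acid `C[S:8][OH:1]` has S8 singly bonded to O1, and the former H3 now sits on O1. The thiocarbonyl compound `N#Cc1cccc([CH:3]=[S:5])c1` has C3 double-bonded to S5. The two sulfur atoms thus lie in different molecules on this side.

Now the bonds. H3-O1 is the one new bond on the product side. H3-C3 and S5-S8 are gone. C3-S5 rises to a double bond, and S8-O1 drops to a single bond. The atoms H3, C3, S5, S8 and O1 form a ring of five atoms at the transition state.

Each reaction energy is the difference between the separate, relaxed molecules of the two sides: what the product side has, less what the reactant side has; in this class one molecule becomes two; energies, geometries and harmonic frequencies alike come from B3LYP-D3(BJ)/def2-SVP, gas phase; free energies are for ideal gases at 298.15 K, each species at 1 atm. This step's reaction energy: 14.2 kcal/mol in electronic energy, -0.3 kcal/mol in free energy; the correction is -14.5 kcal/mol. By itself the entropy term is -12.8 kcal/mol: each of the two products has translation and rotation of its own, where the one reactant had a single share; the rest of the correction, -1.7 kcal/mol, is zero-point energy and thermal enthalpy. Class aside, over 8,144 computed steps in which one molecule becomes two, none larger than 24 non-hydrogen atoms, the middle one of the corrections is -15.1 kcal/mol; four in five stay between -17.1 kcal/mol and -13.3 kcal/mol; so a step of no known class is estimated by its electronic reaction energy less 15.1 kcal/mol, with 2.0 kcal/mol as the margin. The margin is too narrow for some kinds of splitting, though, which take off about 18 kcal/mol. Counting this class alone, 83 steps give a median correction of -14.2 kcal/mol, four in five between -15.4 kcal/mol and -13.5 kcal/mol; this step lies inside that range. For a further step of the class: take 14.2 kcal/mol off its electronic reaction energy to obtain the one in free energy; margin 1.2 kcal/mol, that range's farthest reach from its median; it is the correction's spread that the margin measures: how accurate the reaction energy is at this level is another matter. The coarser rule, worked on this step, gives -0.9 kcal/mol where the calculation has -0.3 kcal/mol: 0.6 kcal/mol apart, inside the coarser rule's margin of 2.0 kcal/mol. With the class's median instead, 14.2 kcal/mol less 14.2 kcal/mol makes 0.0 kcal/mol, 0.3 kcal/mol away from the computed -0.3 kcal/mol, inside the class's margin of 1.2 kcal/mol; here the class's rule comes nearer. The def2-SVP basis is too small for the bonds of oxidised sulfur. With the geometries unchanged, a better level, ωB97M-V/def2-TZVP, gives this step an electronic reaction energy of +19.6 kcal/mol. In free energy that makes +5.1 kcal/mol, which is uphill, not downhill.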